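The bonds to make and break in `C1CC([N+:1](=[CH2:3])[CH-:8]/[CH:5]=[CH:10]\[CH3:9])C1>>C1CC([N:1]([CH3:3])/[CH:8]=[CH:5]\[CH:10]=[CH2:9])C1` are H9-C3, which forms, and H9-C9, which breaks. As drawn, from left to right, this step is a [1,6] shift of hydrogen from a methyl group, cis to the dipole on the far carbon of the vinyl group, to the methylene end of a vinyl azomethine ylide, giving an N-methyl-1-aminodiene.

Reading the drawing further, C9 is the methyl carbon at the end of the chain, and C3 is the methylene carbon on N1. N1 has the formal positive charge and C8, next to it, the formal negative one. C8, C5 and C10 each carry one hydrogen, and C8 and C9 stand cis on the double bond C10-C5. The nitrogen also bears a cyclobutyl ring of four carbons, and that ring comes through the step untouched. The drawing changes along the chain as well: C9-C10 rises to a double bond, C10-C5 drops to a single bond, C5-C8 rises to a double bond and N1-C3 drops to a single bond. Both formal charges are gone in the product.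

So what is open? Where does H9 stand at the saddle point, which of its two bonds has come further, does it carry charge across, and what does the crossing cost?

The optimised saddle point has H9-C3 at 1.53 Å and H9-C9 at 1.27 Å at the transition state. For scale, the two ends of the path have H9-C9 at 1.12 Å at the reactant end of the path and H9-C3 at 1.11 Å at the product end of the path. The structure has a single imaginary frequency of 870i cm-1, and H9-C3 makes up 61% of the stretching of the two forming and breaking bonds in the imaginary mode.

Bond orders give a second measure of progress. Charges are IAO charges and bond orders are Wiberg bond orders in the IAO basis, at B3LYP-D3(BJ)/def2-SVP. H9-C3 has made 32% of its change in bond order at the transition state, and H9-C9 has made 34% of its change in bond order. H9-C9 and H9-C3 are about equally far along at the transition state. What about the chain? The saddle point has a C9-C10 bond order of 1.28 at the transition state and a C5-C8 bond order of 1.40. The other pair stands at a C10-C5 bond order of 1.49 and an N1-C3 bond order of 1.23. Where between reactant and product does this structure lie? The transition state is early, and the path has a single stage.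

As for the charge on the travelling atom, the calculation has a charge of 0.13 e on H9 at the reactant end of the path and a charge of 0.13 e on H9 at the transition state.

Now the cost. The level is ωB97M-V/def2-TZVP//B3LYP-D3(BJ)/def2-SVP in the gas phase, the energies are given in electronic energy with zero-point energy and a barrier is counted from the reactant at its lowest located minimum, unless something else is named. The crossing comes out with a barrier of 7.3 kcal/mol in electronic energy with zero-point energy above the reactant at its lowest located minimum at ωB97M-V/def2-TZVP//B3LYP-D3(BJ)/def2-SVP in the gas phase. And where does the step end? It closes with a reaction energy that comes to -24.5 kcal/mol in electronic energy with zero-point energy between the reactant and the product, each at its lowest located minimum at ωB97M-V/def2-TZVP//B3LYP-D3(BJ)/def2-SVP in the gas phase.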